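A six-membered ring with two ring nitrogens, two thione sulfurs and a cyano group is joined by a single bond to the five-membered ring of an indole, which carries a fused benzene ring and, on the carbon beside the junction, a phenyl ring. The molecule is `[nH]1[c:2](-[c:8]2ccccc2)[c:10]([c:6]2c1ccc[cH:3]2)-[c:5]1[nH:9]c([nH]c([c:4]1C#[N:7])=S)=S`. OrbMol v2 (a neural network potential) produced geometries and energies. The moving part is the bond C5-C10, with the six-membered ring at C5 and the indole at C10. The motion is a rotation around the bond linking two aromatic rings, by way of the flat form. Of the four atoms beside the axis, N9 bears a hydrogen, C4 bears a cyano group, C6 belongs to a fused ring and C2 bears an aryl ring. Going through the plane brings C4 past C6 and N9 past C2. Three labels serve the contacts: N7 ends the cyano group on C4, H3 sits on the benzene carbon bonded to C6, and C8 is the phenyl carbon bonded to C2.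

The drawing leaves several questions open. How far from the shared plane do the two rings stand at rest? Which atoms come nearest as each pair goes by? What happens to the axis bond and to the angle at C5? Does the phenyl ring stay still? What does the passage cost, and do its two ends lie level?

The shape at the three points comes first. The twist about C5-C10 is about 50° before the turn, 0° in the transition structure and about 50° after the turn. The dihedral angle C4-C5-C10-C2 measures 180° in the transition structure. Where C4 passes C6, the nearest approach is N7···H3 at 2.12 Å. At the saddle point, where N9 meets C2, H9···C8 is down to 1.94 Å. C5-C10 runs from 1.46 Å through 1.47 Å in the transition state to 1.46 Å. Before the turn the angle C4-C5-C10 is 125°, at the transition state 131°, after the turn 125°. The potential imitates ωB97M-V in def2-TZVPD. A turn about C2-C8 comes with the motion. Gas-phase electronic energy is meant, measured from the first minimum. The passage takes a climb of 11.8 kcal/mol to the saddle point. The path started from one starting conformer. End minus start comes to 0.0 kcal/mol, and the two count as level. Only this passage was computed, not the one that brings C4 past C2.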